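`CO[C@H:8]1[CH:5]=[C:2](C(=O)N(C)C)[C:3]1=O>>CO/[CH:8]=[CH:5]/[C:2](C(=O)N(C)C)=[C:3]=O`

`CO[C:2]1=[CH:5][C@@H:8](OC)[C:3]1=O>>CO[C:2](/[CH:5]=[CH:8]/OC)=[C:3]=O`

The two reactions shown share their class: either one, taken from left to right as drawn, is an electrocyclic ring opening of a cyclobutenone to a vinylketene.

The dimethylcarbamoyl member and the methoxy member share a left-hand side built on a four-membered carbon ring with one ketone group and one ring double bond. In both, the ring runs through C2, C3, C8 and C5: C3 carries the ketone oxygen, C2 and C5 share the double bond, and C8 bears a methoxy group and one hydrogen as a stereocentre. On the right-hand side of both stands an open chain, with the methoxy group on an alkene end at C8 and a ketene unit at the other end, made up of C2, C3 and the oxygen on C3. The drawn bond changes are alike in the two reactions. C3-C8 breaks, and the ring is gone. C5-C8 rises to a double bond, C2-C3 rises to a double bond, and C2-C5 drops to a single bond. The one changed group stands on C2, an atom whose bonds change, and it stays there on the right-hand side, where C2 is the inner carbon of the ketene unit. In the dimethylcarbamoyl member it is the dimethylcarbamoyl group, bound through its carbonyl carbon; in the methoxy member it is a methoxy group, bound through oxygen.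

In the solvent model no structure is relaxed again: reactants and products stand as optimised in the gas phase; for both members the reaction energy is taken between the reactant and the product, each at its lowest located minimum, right-hand side less left-hand side; lower means more negative or less positive, and a lower member is named only where the two differ by more than 1.0 kcal/mol; the level B3LYP-D3(BJ)/def2-SVP and electronic energy are common to the four reaction energies. For the reaction energy in the gas phase the calculation returns -8.3 kcal/mol for the dimethylcarbamoyl member and 7.5 kcal/mol for the methoxy member, so that the dimethylcarbamoyl member lies 15.8 kcal/mol lower. Taken in a conductor-like polarizable continuum model of acetonitrile, the reaction energy is -7.7 kcal/mol in the dimethylcarbamoyl member's case and 8.2 kcal/mol in the methoxy member's, so that the dimethylcarbamoyl member lies 15.9 kcal/mol lower. Subtracting the dimethylcarbamoyl member's reaction energy from the methoxy member's gives the energy of a formal exchange: the methoxy member's reaction forwards, the dimethylcarbamoyl member's backwards. From the gas phase to the conductor-like model of acetonitrile, +0.6 kcal/mol is the shift of the dimethylcarbamoyl member's reaction energy and +0.7 kcal/mol that of the methoxy member's; the difference reads +15.8 kcal/mol in the gas phase and +15.9 kcal/mol in the conductor-like model of acetonitrile and so changes by 0.1 kcal/mol. In this class, where 275 pairs of 256 reactions are counted, a pair's difference changes by a median of 0.5 kcal/mol, against 1.8 kcal/mol for a reaction energy alone, both as sizes; in eight pairs out of ten the change is 1.0 kcal/mol or less; for the 198 pairs that can be ranked in the gas phase, the ranking in the conductor-like model of acetonitrile is the same in 184, reversed in none and too close to call in 14; this pair was itself counted. For one more pair from the class, carry the difference in the gas phase over unchanged; eight times out of ten the difference in the conductor-like model of acetonitrile lies within 1.0 kcal/mol of that; of the 198 ranked pairs the ranking survives in 184; single reaction energies are shifted at least twice as much, 1.8 kcal/mol against 0.5 kcal/mol in the median; agreement between the two settings is counted; the accuracy of the continuum model is a separate matter. Carried over unchanged, this pair's difference would be off by 0.1 kcal/mol, within the 1.0 kcal/mol allowed; and the dimethylcarbamoyl member keeps the lower reaction energy from the gas phase to the conductor-like model of acetonitrile.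

How often such an estimate holds was counted on some computed cases of the class; for further cases it may hold less often.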